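Question: which bonds change in this step, how far is its barrier corrected, and what margin does a further step of its class need? At the reacting atoms of `C[N+:6](C)([O-:3])[CH2:9][C:1]#[C:2]C1CC1>>C[N:6](C)[O:3][C:2](C1CC1)=[C:1]=[CH2:9]`, N6 bears two methyl groups and the formal positive charge, O3 bears the formal negative charge, and C2 bears a cyclopropyl group. The step drawn here, read from left to right, is a [2,3] shift of propargylamine N-oxides to O-allenyl hydroxylamines. In the reactant, N6 is bonded to O3, to the two methyl carbons and to the methylene carbon C9. C9 links N6 to C1, and C1 and C2 are the two carbons of the triple bond. Along the chain O3, N6, C9, C1, C2, the new bond joins the two end atoms. The C2-O3 bond forms and the C9-N6 bond breaks. C2-C1 drops to a double bond, and C1-C9 rises to a double bond. The product has an allene unit, with C1 as its central carbon and C9 as its methylene end. O3 now links C2 to N6, and both O3 and N6 are formally neutral. Measured from the reactant at its lowest located minimum, the two barriers share one level, B3LYP-D3(BJ)/def2-SVP in the gas phase, which also gave geometries and harmonic frequencies; in this class one molecule passes through the saddle point. No vibration is ever at rest; what all of them keep at absolute zero is the zero-point energy, and its change enters the barrier. On this step a correction of -1.9 kcal/mol links the electronic barrier, 14.1 kcal/mol, to the barrier with zero-point energy, 12.2 kcal/mol. Among 36 steps of this class the correction runs from -1.8 kcal/mol to -1.6 kcal/mol in four cases of five, with -1.7 kcal/mol as its median; the step told here lies under that range. For a further step of the class: its electronic barrier less 1.7 kcal/mol, margin 0.1 kcal/mol: enough in at least four of five counted steps. The rule's answer for this step is 12.4 kcal/mol, the calculated barrier 12.2 kcal/mol; they part by 0.2 kcal/mol: outside the margin. This step's electronic barrier is better taken from ωB97M-V/def2-TZVP, which on the same geometries gives 24.4 kcal/mol.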